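Look at what sits on the reacting atoms in `[CH:2]#[N+:1][O-:4].CS[C:6]1=[CH:7]C(=O)C=CC1=O>>CS[C@:6]12C(=O)C=CC(=O)[C@H:7]1[O:4][N:1]=[CH:2]2`. C6 carries the methylthio group and is bonded to a carbonyl carbon. C7 carries one hydrogen and is bonded to the other carbonyl carbon. In the small partner, C2 carries one hydrogen and N1 carries O4. Which bonds change? Two bonds form, C2-C6 and O4-C7, while C6-C7 drops to a single bond and N1-C2 drops from a triple to a double bond. The product carries a new five-membered ring.

As drawn, from left to right, this step is a 1,3-dipolar cycloaddition of a nitrile oxide to an alkene.

What would you forecast from the drawing alone? The forecaster reasoned that the two carbonyls should make the C6-C7 double bond a good partner for the dipole. It reasoned that the methylthio group should make C7 the richer carbon, so that C2 would normally bond there. The forecaster judged that C2 bonding to the substituted C6 should be a mismatch that lifts the barrier somewhat. It expected the compact, reactive dipole to keep the barrier in check. For the reaction energy, the forecaster reasoned that two new sigma bonds in place of two pi bonds should make the step strongly downhill. It expected lost conjugation, the new bicyclic frame and the quaternary centre at C6 to take some of that back.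

So how high is the barrier? What follows is electronic energy at ωB97M-V/def2-TZVP on geometries from B3LYP-D3(BJ)/def2-SVP in the gas phase, with each barrier counted from the separated molecules, wherever nothing else is named. The calculation finds a 16.8 kcal/mol barrier above the separated molecules, in electronic energy at ωB97M-V/def2-TZVP//B3LYP-D3(BJ)/def2-SVP in the gas phase. The blind forecast of 14.0 kcal/mol for the barrier in electronic energy above the separated molecules at ωB97M-V/def2-TZVP//B3LYP-D3(BJ)/def2-SVP in the gas phase turned out 2.8 kcal/mol too low.

Now let the vibrations in. The first correction brings a 17.9 kcal/mol barrier above the separated molecules, in electronic energy with zero-point energy at ωB97M-V/def2-TZVP//B3LYP-D3(BJ)/def2-SVP in the gas phase. Next comes a 17.0 kcal/mol barrier above the separated molecules, in enthalpy at ωB97M-V/def2-TZVP//B3LYP-D3(BJ)/def2-SVP in the gas phase. The step after that gives a 29.1 kcal/mol barrier above the separated molecules, in free energy (harmonic, 1 atm) at ωB97M-V/def2-TZVP//B3LYP-D3(BJ)/def2-SVP in the gas phase.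

What is the treatment of low modes after Grimme? Each vibration's entropy is placed between that of a harmonic oscillator and that of a free rotor, and the softer the vibration, the closer it lies to the rotor, while zero-point energy and enthalpy stay harmonic. That treatment yields a 29.5 kcal/mol barrier above the separated molecules, in free energy (low modes after Grimme, 1 atm) at ωB97M-V/def2-TZVP//B3LYP-D3(BJ)/def2-SVP in the gas phase. Then you change the standard state, and you find a 27.2 kcal/mol barrier above the separated molecules, in free energy (harmonic, 1 M) at ωB97M-V/def2-TZVP//B3LYP-D3(BJ)/def2-SVP in the gas phase. The final entry is a 27.6 kcal/mol barrier above the separated molecules, in free energy (low modes after Grimme, 1 M) at ωB97M-V/def2-TZVP//B3LYP-D3(BJ)/def2-SVP in the gas phase.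

What if you keep the geometries and change the method? On the geometries optimised at B3LYP-D3(BJ)/def2-SVP, the saddle point's and those of the minima on both sides, the barrier in electronic energy above the separated molecules in the gas phase comes to 12.8 kcal/mol at B3LYP-D3(BJ)/def2-SVP, 17.1 kcal/mol at M06-2X/6-311+G(d,p), 20.4 kcal/mol at M06-2X/def2-TZVP, 15.1 kcal/mol at PBE0-D3(BJ)/def2-TZVP and 16.8 kcal/mol at ωB97M-V/def2-TZVP. Take the shifts in turn: in electronic energy in the gas phase, the change from B3LYP-D3(BJ)/def2-SVP to M06-2X/6-311+G(d,p)//B3LYP-D3(BJ)/def2-SVP raises the barrier, counted from the separated molecules, by 4.3 kcal/mol. Likewise, in electronic energy in the gas phase, the change from B3LYP-D3(BJ)/def2-SVP to M06-2X/def2-TZVP//B3LYP-D3(BJ)/def2-SVP raises the barrier, counted from the separated molecules, by 7.6 kcal/mol. And in electronic energy in the gas phase, the change from B3LYP-D3(BJ)/def2-SVP to PBE0-D3(BJ)/def2-TZVP//B3LYP-D3(BJ)/def2-SVP raises the barrier, counted from the separated molecules, by 2.3 kcal/mol.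

Where does the step lead? The calculation starts with a reaction energy that comes to -19.6 kcal/mol between the minima at the two ends of the path, in electronic energy at B3LYP-D3(BJ)/def2-SVP in the gas phase. The path has a reaction energy that comes to -29.5 kcal/mol between the minima at the two ends of the path, in electronic energy at ωB97M-V/def2-TZVP//B3LYP-D3(BJ)/def2-SVP in the gas phase. The step shows a reaction energy that comes to -34.1 kcal/mol between the separate, relaxed molecules of the two sides, in electronic energy at ωB97M-V/def2-TZVP//B3LYP-D3(BJ)/def2-SVP in the gas phase. The blind forecast of -33.0 kcal/mol for the reaction energy in electronic energy between the separate, relaxed molecules of the two sides at ωB97M-V/def2-TZVP//B3LYP-D3(BJ)/def2-SVP in the gas phase turned out 1.1 kcal/mol too high, which counts as a hit.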